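I look at the drawn groups before anything else. The diazo compound is `CC[C:5](C)=[N+:4]=[N-:1]`. C5 carries a methyl group and an ethyl group, and it has no hydrogen on it. C5 is bonded to N4, and N4 is bonded to the terminal nitrogen N1. N4 bears the formal positive charge and N1 the formal negative charge. The alkyne is `C[C:8]#[C:9]c1cccnc1`. C8 carries a methyl group. C9 carries a pyridine ring. The ring nitrogen stands apart from both alkyne carbons, and nothing in the pyridine ring or the ethyl group changes on either path.

That leaves two reacting ends on each molecule, C5 and N1 on one side, C8 and C9 on the other. I can pair them in two ways, and I write both down. Path 2 joins C5 to C9 and N1 to C8: `CC[C:5](C)=[N+:4]=[N-:1].C[C:8]#[C:9]c1cccnc1>>CC[C@:5]1(C)[N:4]=[N:1][C:8](C)=[C:9]1c1cccnc1`. Path 1 joins C5 to C8 and N1 to C9: `CC[C:5](C)=[N+:4]=[N-:1].C[C:8]#[C:9]c1cccnc1>>CC[C@@:5]1(C)[N:4]=[N:1][C:9](c2cccnc2)=[C:8]1C`. Each path forms two bonds. Each product is a five-membered ring holding C5, N4, N1 and both alkyne carbons. On both paths C5-N4 drops to a single bond and C8-C9 drops from a triple to a double bond. In the product of path 2 the pyridine ring stands on the ring carbon bonded to C5. In the product of path 1 the methyl group stands there.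

Which orientation has the lower barrier? The forecaster reasoned that the largest coefficient of the occupied orbital would sit on C5. The forecaster reasoned that the unoccupied orbital of the alkyne would lean away from the ring toward C8. The best overlap should then join C5 to C8. The forecaster argued that the two alkyl groups on C5 would be forced against the ring on C9 in path 2. A methyl group on C8 should leave C5 a smaller neighbour in path 1. The forecaster expected that path 1 would have the lower barrier. It also guessed the size of the gap.

Unless the sentence names something else, read every energy as electronic energy at ωB97M-V/def2-TZVP on geometries from B3LYP-D3(BJ)/def2-SVP in the gas phase and every barrier as measured from the separated molecules. On the order of the two paths, the blind forecast that path 1 would have the lower barrier does not hold: the barrier in electronic energy above the separated molecules at ωB97M-V/def2-TZVP//B3LYP-D3(BJ)/def2-SVP in the gas phase on path 1, 13.4 kcal/mol, is higher than that on path 2, 11.4 kcal/mol. Now the gap itself. The blind forecast of 2.5 kcal/mol for the gap by which path 1 would lie below the other, both barriers taken in electronic energy above the separated molecules at ωB97M-V/def2-TZVP//B3LYP-D3(BJ)/def2-SVP in the gas phase, came out 4.5 kcal/mol too large.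

I write the difference down plainly. The barrier in electronic energy above the separated molecules at ωB97M-V/def2-TZVP//B3LYP-D3(BJ)/def2-SVP in the gas phase of path 1 lies 2.0 kcal/mol above that of path 2. Path 2 is favoured over path 1, of the paths computed. I take that as fixed and move on to the transition states.

At each transition state the reacting atoms form a ring of five atoms: C5, N4, N1, C8 and C9. Charges are IAO charges and bond orders are Wiberg bond orders in the IAO basis, at B3LYP-D3(BJ)/def2-SVP. Where do these structures stand along their paths? The transition state is early in both paths. Do the two new bonds keep pace? I take path 2 on its own. N1-C8 and C5-C9 are about equally far along at the transition state of path 2. Across the two paths, the synchronicity at the transition state of path 1, 0.84, is smaller than that at the transition state of path 2, 0.97. What do the two paths share? The two paths are about the same in the mean share of their change in bond order that the two forming bonds have made, the charge on C5 and the charge on N1, all at the transition state.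

I turn to the alkyne carbons, the atoms that swap partners between the paths. On path 2 the transition state shows C9 with a charge of -0.12 e at the transition state of path 2 and C8 with a charge of -0.03 e. Path 1 has C8 with a charge of -0.07 e at the transition state of path 1 and C9 with a charge of -0.09 e.

The products come next. The reaction energy in electronic energy between the separate, relaxed molecules of the two sides at ωB97M-V/def2-TZVP//B3LYP-D3(BJ)/def2-SVP in the gas phase on path 2, -59.4 kcal/mol, and that on path 1, -60.1 kcal/mol, are about the same.

One more pair of barriers remains. The barrier in electronic energy above the separated molecules at B3LYP-D3(BJ)/def2-SVP in the gas phase on path 2, 8.2 kcal/mol, is lower than that on path 1, 10.4 kcal/mol.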